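Question: for the step `N#Cc1ccc(C[N+:2]([B-:6](F)(F)[CH2:5][CH:7]=[CH2:8])=[CH2:4])cc1>>N#Cc1ccc(C[N:2]([B:6](F)F)[CH2:4][CH2:8][CH:7]=[CH2:5])cc1`, what is the barrier in each of two kinds of calculation on one set of geometries, does this step go with its class, and what allowance belongs to a next step of that class?

In the reactant `[CH2:8]=[CH:7][CH2:5][B-:6](F)(F)[N+:2](=[CH2:4])Cc1ccc(C#N)cc1`, nitrogen N2 carries a formal positive charge and bears three groups: a benzyl group with a cyano group at the para position of its ring, the boron atom B6, and the methylene carbon C4, joined to N2 by a double bond. Boron B6 carries a formal negative charge and bears two fluorine atoms, N2 and the methylene carbon C5 of an allyl group. C5 is linked to the methine carbon C7, and C7 is joined by a double bond to the terminal methylene carbon C8.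

The step drawn here, read from left to right, is a transfer of the allyl group from boron to the imine carbon within the adduct of an allylborane with an imine, over a ring of six, giving an aminoborane.

C8-C4 forms, joining the terminal carbon of the allyl group to the imine carbon, and C5-B6 breaks, taking the allyl group off boron. C7-C5 rises to a double bond, while C8-C7 and N2-C4 each drop to a single bond. The reacting atoms form a ring of six at the saddle point, in the boat form. In the product `[CH2:5]=[CH:7][CH2:8][CH2:4][N:2](Cc1ccc(C#N)cc1)[B:6](F)F`, N2 bears a four-carbon chain that starts at C4 and ends in the terminal double bond C7-C5. N2 and B6 are free of formal charge, and B6 is bonded to the two fluorine atoms and N2 only.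

The geometries come from B3LYP-D3(BJ)/def2-SVP; the barriers, electronic energies in the gas phase, count from the reactant at its lowest located minimum. This step's barrier reads 10.9 kcal/mol at B3LYP-D3(BJ)/def2-SVP and 12.7 kcal/mol at B3LYP-D3(BJ)/def2-TZVP, a move by +1.8 kcal/mol. Computed alike, 192 steps of its class show a median move of +1.4 kcal/mol; eight of ten of those steps lie between +1.0 kcal/mol and +1.9 kcal/mol: this step lies inside that span. Take the barrier at B3LYP-D3(BJ)/def2-SVP of a next step computed alike and add the median of its class; the barrier at B3LYP-D3(BJ)/def2-TZVP should lie within 0.5 kcal/mol of that: for eight of ten or more of the counted steps the allowance was enough. By themselves this step's two barriers differ by 1.8 kcal/mol; with the median added the sum reads 12.3 kcal/mol and misses by 0.4 kcal/mol: within the allowance. This step is itself among the 192 steps counted.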